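`CC(=O)[CH:8]=[N+:2]=[N-:7].CN(C)[CH:6]=[CH2:1]`

Let us take this case slowly, starting from what has to happen to the bonds. C8-C1 forms and N7-C6 forms; those are the two new bonds. Look at the partners. One is `CC(=O)[CH:8]=[N+:2]=[N-:7]`, where C8 carries the acetyl group and is joined to N2, which in turn is joined to the terminal N7. As drawn, N2 has a positive formal charge and N7 a negative one. The other partner is `CN(C)[CH:6]=[CH2:1]`, with a methylene end, C1, and a carbon C6 that bears the dimethylamino group. The product is `CC(=O)[C@H:8]1[N:2]=[N:7][C@H:6](N(C)C)[CH2:1]1`, a ring of five atoms as drawn, in which C8 is linked to C1 and N7 to C6.

What else changes in the drawing? C8-N2 drops to a single bond, and C1-C6 drops to a single bond as well. The charges on the two nitrogen atoms are gone in the product. At the transition state the reacting atoms form a ring of five atoms, and the carbonyl of the acetyl group is s-trans to the C8-N2 bond.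

Now you have the questions. Where on the path does the transition state lie? How long are the two new bonds there? How high is the climb? And do the bond changes come in one go or in separate phases?

Two conventions, then we walk. On energies: unless something else is named, an energy here is an electronic energy at B3LYP-D3(BJ)/def2-SVP in the gas phase, and a barrier is counted from the complex of the two partners. On the bonds: bond orders are Wiberg bond orders in the IAO basis.

Start with the top of the path. What do you look at there? The two contacts between the partners, each with its length and its bond order, and the energy beside them. In the calculation, 36% into the stretch of the path in which the bonds change, the electronic energy at B3LYP-D3(BJ)/def2-SVP in the gas phase stands at 24.9 kcal/mol above the complex of the two partners; C8-C1 is 2.12 Å long (bond order 0.41), N7-C6 is 2.36 Å long (0.28). Is that point the saddle itself? Yes: the transition state lies at 36% of the stretch of the path in which the bonds change. As for its character, judged by how far the bond changes have come, the transition state is early.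

How high is the climb, then? The path's own value is a barrier of 24.9 kcal/mol in electronic energy above the complex of the two partners at B3LYP-D3(BJ)/def2-SVP in the gas phase. A second treatment of the energy on the same geometry yields a barrier of 27.4 kcal/mol in electronic energy above the complex of the two partners at ωB97M-V/def2-TZVP//B3LYP-D3(BJ)/def2-SVP in the gas phase.

Next, ask how each new bond progresses along the path. For the carbon-carbon contact, C8-C1 is half changed at 40% of the stretch of the path in which the bonds change. For the nitrogen-carbon contact, N7-C6 is half changed at 53% of that stretch. And the phases? Here the computed path speaks plainly: along the path the bonds change in one stage.

What is left to inspect? The far end, where the ring is closed. Keep your eye on the same two bonds and on where the energy stands against the complex you began from. At that end, 100% into the stretch of the path in which the bonds change, the electronic energy at B3LYP-D3(BJ)/def2-SVP in the gas phase stands at 8.7 kcal/mol below the complex of the two partners; C8-C1 is 1.55 Å long (bond order 0.97), N7-C6 is 1.64 Å long (0.84).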